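Notes to self. The forecaster could see the drawn structures, the bonds that change, the level and the medium, and no number of the calculation. The step on the page: `C[Si](C)(C)C[N+:8]#[C-:7].Cl[c:6]1[n:3][n:2][c:10](Cl)[n:9][n:4]1>>C[Si](C)(C)C/[N:8]=[C:7]1\[C@@:6]2(Cl)[N:3]=[N:2][C@:10]1(Cl)[N:9]=[N:4]2`.

The step drawn here, read from left to right, is a [4+1] cycloaddition of an isocyanide to a 1,2,4,5-tetrazine.

Partner A is `[C-:7]#[N+:8]C[Si](C)(C)C`, which bears C7 and N8, and partner B is `Cl[c:6]1[n:3][n:2][c:10](Cl)[n:9][n:4]1`, which bears N2, N3, N4, C6, N9 and C10. Partner B is a six-membered ring with four nitrogen atoms and two carbon atoms, each carbon bearing a chlorine. In partner A, the carbon end is C7, and N8 carries a methylene linked to a trimethylsilyl group. Reading across the arrow, two bonds form, C7-C6 and C7-C10, both at C7, and C6 and C10 sit opposite each other in the ring. C7 ends up as a one-atom bridge, joined to N8 by a double bond. N2-N3 and N4-N9 rise to double bonds, while C6-N3, C6-N4, C10-N2 and N9-C10 drop to single bonds.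

The forecaster expected C7 to add to C6 and C10 in one motion. The forecaster assumed one length for both forming bonds, from the symmetry of the ring about the plane midway between C6 and C10. Folding the ring into a bicyclic frame should cost energy; the electron-poor ring and the good donor should pay some of it back. The forecaster inferred a figure for the barrier from that balance. The forecaster pictured a saddle point where the ring would have lost only part of its character. The forecaster concluded that the position would be central, between reactant and product.

Now the calculation. It locates a saddle point with a single imaginary frequency of 321i cm-1. The optimised structure has C7-C6 measuring 2.01 Å at the transition state. The forecast of 2.14 Å for C7-C6 was 0.13 Å too long, which counts as a hit. On the other side of the ring, the structure has C7-C10 measuring 2.03 Å. The forecast of 2.14 Å for C7-C10 was 0.11 Å too long, which counts as a hit. For scale, the bicyclic product has C7-C6 measuring 1.58 Å at the product end of the path and C7-C10 measuring 1.57 Å.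

How far have the bonds come? The charges are IAO charges and the bond orders are of Wiberg's kind, in the IAO basis, at B3LYP-D3(BJ)/def2-SVP. Back at the transition state, the forming bonds show C7-C6 with a bond order of 0.39 at the transition state and C7-C10 with a bond order of 0.38. In terms of progress, C7-C6 has made 46% of its change in bond order, and C7-C10 has made 44% of its change in bond order. The blind forecast that the transition state would be central holds: this is a central transition state. Inside the ring, the same structure has N2-N3 with a bond order of 1.62 at the transition state and N4-N9 with a bond order of 1.56. The path runs in one stage.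

Next, electrons. Between the two molecules, partner A has given up 0.28 e of charge at the transition state, and partner B has taken up 0.28 e of charge at the transition state. On the orbital side, the gap from the HOMO of partner A to the LUMO of partner B at B3LYP-D3(BJ)/def2-SVP, 4.2 eV, is smaller than the gap from the HOMO of partner B to the LUMO of partner A at B3LYP-D3(BJ)/def2-SVP, 8.1 eV.

Last come the energies, and here unless something else is named, barriers are counted from the separated molecules and given in enthalpy, in the gas phase, at ωB97M-V/def2-TZVP//B3LYP-D3(BJ)/def2-SVP. Across the whole step the calculation has a -5.9 kcal/mol reaction energy in enthalpy between the separate, relaxed molecules of the two sides at ωB97M-V/def2-TZVP//B3LYP-D3(BJ)/def2-SVP in the gas phase. For the cost of reshaping the molecules, the electronic distortion energy of partner B at B3LYP-D3(BJ)/def2-SVP in the gas phase, 32.6 kcal/mol, is larger than that of partner A, 0.8 kcal/mol. The 0.8 kcal/mol of electronic energy to distort partner A, the 32.6 kcal/mol of electronic energy to distort partner B and the electronic interaction energy of -27.9 kcal/mol between them add up to the barrier of 5.5 kcal/mol in electronic energy above the separated molecules at B3LYP-D3(BJ)/def2-SVP in the gas phase. Level after level on the same structures (the saddle point and the minima on both sides, from B3LYP-D3(BJ)/def2-SVP), the barrier in enthalpy above the separated molecules in the gas phase reads 6.2 kcal/mol at B3LYP-D3(BJ)/def2-SVP, 13.5 kcal/mol at B3LYP/6-31G(d), 4.9 kcal/mol at B3LYP-D3(BJ)/6-31G(d), 8.5 kcal/mol at ωB97X-D/def2-SVP and 11.7 kcal/mol at ωB97M-V/def2-TZVP. The blind forecast of 17.0 kcal/mol for the barrier in enthalpy above the separated molecules at ωB97M-V/def2-TZVP//B3LYP-D3(BJ)/def2-SVP in the gas phase was 5.3 kcal/mol too high.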